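`O=C1C=C(Br)C(=O)[CH:4]=[CH:3]1.FC(F)(F)[C:2](=[O:9])[O:7][OH:6]>>O=C1C=C(Br)C(=O)[C@@H:4]2[C@H:3]1[O:6]2.FC(F)(F)[C:2]([OH:9])=[O:7]`

`O=C1C=C(Br)C(=O)[CH:4]=[CH:3]1.C[C:2](=[O:9])[O:7][OH:6]>>O=C1C=C(Br)C(=O)[C@@H:4]2[C@H:3]1[O:6]2.C[C:2]([OH:9])=[O:7]`

The two reactions shown share their class: either one, taken from left to right as drawn, is an epoxidation of an alkene by a peracid (the Prilezhaev reaction).

One group is exchanged between the two drawings: the trifluoromethyl member has a trifluoromethyl group on C2 where the methyl member has a methyl group. On the left-hand side of each reaction stand two molecules. One of them is common to both members: a six-membered ring with two ketone groups and a bromine on one ring carbon, in which C3 and C4 are joined by a double bond and each is bonded to a ketone carbon. The other is the peracid, where C2 carries O9 by a double bond and O7 by a single bond, O7 is bonded to O6, and O6 bears H6. On the right-hand side stand an epoxide, with C3, C4 and O6 in a three-membered ring fused to the six-membered ring, and a carboxylic acid, with the former H6 on O9. The right-hand side has C3-O6, C4-O6 and H6-O9 as new bonds; O6-O7 and O6-H6 are gone. C3-C4 drops to a single bond, C2-O9 drops to a single bond, and O7-C2 rises to a double bond. On both sides the exchanged group sits on C2, an atom with two of these changing bonds, next to O7 and O9. C3 and C4 lie in the other molecule on both sides.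

Two reaction energies within 1.0 kcal/mol of each other are too close to call; otherwise the more negative one is named as the lower; the structures of reactants and products were optimised once, at B3LYP-D3(BJ)/def2-SVP, and both levels use them; neither the kind of energy nor the medium changes: each number is an electronic reaction energy in the gas phase; for both members the reaction energy is taken between the separate, relaxed molecules of the two sides, right-hand side less left-hand side.

Taken at B3LYP-D3(BJ)/def2-SVP, the reaction energy is -43.8 kcal/mol in the trifluoromethyl member's case and -40.3 kcal/mol in the methyl member's; the difference comes to 3.5 kcal/mol, and the lower value belongs to the trifluoromethyl member.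

The trifluoromethyl member has a reaction energy of -47.1 kcal/mol at ωB97M-V/def2-TZVP, the methyl member one of -43.7 kcal/mol: the trifluoromethyl member is lower in reaction energy by 3.4 kcal/mol.

The difference, the methyl member's reaction energy less the trifluoromethyl member's, is what a formal exchange would cost or give: the methyl member's reaction forwards together with the trifluoromethyl member's backwards.

As the level changes, the trifluoromethyl member's reaction energy shifts by -3.3 kcal/mol, the methyl member's by -3.4 kcal/mol; with its sign, the difference is +3.5 kcal/mol before and +3.4 kcal/mol after the change, 0.1 kcal/mol apart.

Within the class (756 counted pairs from 492 reactions), by size, reaction energies shift by 1.8 kcal/mol in the median and differences change by 0.2 kcal/mol; eight in ten differences change by no more than 0.5 kcal/mol; a lower member can be named at B3LYP-D3(BJ)/def2-SVP in 418 pairs: at ωB97M-V/def2-TZVP the same member is lower in 390, the other in none, and the call is too close in 28; this pair was itself counted for the class.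

For a pair of the class that was not counted, carry the difference at B3LYP-D3(BJ)/def2-SVP over unchanged; eight times out of ten the difference at ωB97M-V/def2-TZVP lies within 0.5 kcal/mol of that; the lower member stays the lower in 390 of 418 pairs that can be ranked; a difference changes by 0.2 kcal/mol in the median, a reaction energy on its own shifts by 1.8 kcal/mol: at least twice as much; the counts compare one setting with the other and give no verdict on either level.

This pair: a change of 0.1 kcal/mol in the difference, within the 0.5 kcal/mol that covers eight pairs in ten; at B3LYP-D3(BJ)/def2-SVP as at ωB97M-V/def2-TZVP, the lower reaction energy belongs to the trifluoromethyl member.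

How often such an estimate holds was counted on some computed cases of the class; for further cases it may hold less often.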